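Let us start with what sits on the reacting atoms. The furan `Cl[c:4]1o[cH:8][cH:9][cH:6]1` is a ring of five atoms, and its two carbons next to the oxygen are C4 and C8. C4 bears the chlorine, C8 bears a hydrogen. The alkene partner `CO/[CH:5]=[CH:3]/C=O` has a methoxy group on C5 and the aldehyde group on C3. In the product `CO[C@H:5]1[C@H:8]2O[C@:4](Cl)([CH:6]=[CH:9]2)[C@@H:3]1C=O` the chlorine-bearing C4 is joined to the aldehyde-bearing C3, and C8 is joined to the methoxy-bearing C5.

We read the bond changes off the drawing. C4-C3 forms and C8-C5 forms, two new bonds. C4-C6 drops to a single bond, C9-C8 drops to a single bond, and C3-C5 drops to a single bond. C6-C9 rises to a double bond. At the saddle point the reacting atoms form a ring of six atoms, and the approach located is the endo one.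

Now we need a convention for the energies: the level is B3LYP-D3(BJ)/def2-SVP in the gas phase and the energies are given in electronic energy, unless something else is named; a barrier is counted from the separated molecules. The saddle point and the minima on both sides are optimised at this level, and every other level enters as a single point on those geometries.

How high is the climb to the saddle point, and what does the step give back? For the geometry's own level we write down a barrier of 21.0 kcal/mol in electronic energy above the separated molecules at B3LYP-D3(BJ)/def2-SVP in the gas phase. Beside it goes a reaction energy of -1.0 kcal/mol in electronic energy between the separate, relaxed molecules of the two sides at B3LYP-D3(BJ)/def2-SVP in the gas phase.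

What does the next level make of the same saddle point? Here we have a barrier of 22.1 kcal/mol in electronic energy above the separated molecules at PBE0-D3(BJ)/def2-TZVP//B3LYP-D3(BJ)/def2-SVP in the gas phase. As for the shift, going from B3LYP-D3(BJ)/def2-SVP to PBE0-D3(BJ)/def2-TZVP//B3LYP-D3(BJ)/def2-SVP, in electronic energy in the gas phase, raises the barrier, counted from the separated molecules, by 1.1 kcal/mol. The two sides are separated by a reaction energy of -5.3 kcal/mol in electronic energy between the separate, relaxed molecules of the two sides at PBE0-D3(BJ)/def2-TZVP//B3LYP-D3(BJ)/def2-SVP in the gas phase.

And the third level on our board? The computed value is a barrier of 25.8 kcal/mol in electronic energy above the separated molecules at ωB97M-V/def2-TZVP//B3LYP-D3(BJ)/def2-SVP in the gas phase. For the product side we note a reaction energy of -7.4 kcal/mol in electronic energy between the separate, relaxed molecules of the two sides at ωB97M-V/def2-TZVP//B3LYP-D3(BJ)/def2-SVP in the gas phase. Against the geometry's own level, going from B3LYP-D3(BJ)/def2-SVP to ωB97M-V/def2-TZVP//B3LYP-D3(BJ)/def2-SVP, in electronic energy in the gas phase, raises the barrier, counted from the separated molecules, by 4.8 kcal/mol.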